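We have two alkenes on the board, and each meets the same partner, `[CH2:6]=[N+:2]=[N-:4]`. In the methyl member the alkene is `C/[CH:1]=[CH:3]/C`, with one methyl group on C1 and one on C3. In the dimethoxyboryl member it is `C/[CH:1]=[CH:3]/B(OC)OC`: C1 keeps its methyl group, and C3 now carries the dimethoxyboryl group, joined through boron. The rest of the two reactions is drawn alike.

Two bonds form in both members: C6-C1 from the methylene end of the partner, and N4-C3 from its terminal nitrogen. The product is a ring of five atoms, `COB(OC)[C@H:3]1[N:4]=[N:2][CH2:6][C@@H:1]1C` in the one case and `C[C@H:1]1[CH2:6][N:2]=[N:4][C@@H:3]1C` in the other. The group we have changed sits directly on C3, an atom that gains a bond.

What should the boron do? The forecaster reasoned that the partner would act as the nucleophile and that the alkene would have to accept electron density from it. The forecaster judged the alkene with two methyl groups a poor acceptor. The forecaster argued that the empty orbital on boron should lower the acceptor orbital of the alkene. The forecaster expected this activation to outweigh the size of the boryl group. The forecaster expected the dimethoxyboryl member to have the lower barrier and guessed a size for the gap.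

What follows is electronic energy at ωB97M-V/def2-TZVP on geometries from B3LYP-D3(BJ)/def2-SVP in the gas phase wherever nothing else is named, with each barrier counted from the separated molecules. The blind forecast that the dimethoxyboryl member would have the lower barrier holds: the barrier in electronic energy above the separated molecules at ωB97M-V/def2-TZVP//B3LYP-D3(BJ)/def2-SVP in the gas phase for the dimethoxyboryl member, 12.7 kcal/mol, is lower than that for the methyl member, 19.0 kcal/mol. The blind forecast of 3.0 kcal/mol for the gap by which the dimethoxyboryl member would lie below the other, both barriers taken in electronic energy above the separated molecules at ωB97M-V/def2-TZVP//B3LYP-D3(BJ)/def2-SVP in the gas phase, came out 3.3 kcal/mol too small. Read from one member to the other, the barrier in electronic energy above the separated molecules at ωB97M-V/def2-TZVP//B3LYP-D3(BJ)/def2-SVP in the gas phase of the dimethoxyboryl member lies 6.3 kcal/mol below that of the methyl member. Beside that we write on the board that the barrier in electronic energy above the separated molecules at B3LYP-D3(BJ)/def2-SVP in the gas phase for the methyl member, 15.4 kcal/mol, is higher than that for the dimethoxyboryl member, 9.1 kcal/mol.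

Now we look at each transition state in turn. The group stands on C3. The next bond to ask about is N4-C3. The bond orders are of Wiberg's kind, in the IAO basis and the charges are IAO charges, at B3LYP-D3(BJ)/def2-SVP. The share of its change in bond order that N4-C3 has made at the transition state of the dimethoxyboryl member, 24%, is smaller than that at the transition state of the methyl member, 30%. We turn to the other new bond, C6-C1, and to the methylene carbon at its end. The two members are about the same in the share of its change in bond order that C6-C1 has made and the charge on C6, all at the transition state. The transition state is early in both members.

The end of the step belongs on the board too: the reaction energy in electronic energy between the separate, relaxed molecules of the two sides at ωB97M-V/def2-TZVP//B3LYP-D3(BJ)/def2-SVP in the gas phase for the dimethoxyboryl member, -37.0 kcal/mol, is higher than that for the methyl member, -38.8 kcal/mol.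

Back at the transition state, we read the charges, with C3 to start: the charge on C3 at the transition state of the methyl member, -0.15 e, is more positive than that at the transition state of the dimethoxyboryl member, -0.34 e. On the terminal nitrogen of the partner, the charge on N4 at the transition state of the dimethoxyboryl member, -0.08 e, is more positive than that at the transition state of the methyl member, -0.11 e. At the alkene carbon that keeps its methyl group, the charge on C1 at the transition state of the dimethoxyboryl member, -0.08 e, is more positive than that at the transition state of the methyl member, -0.14 e.

Does the charge on C1 at the transition state go along with the barrier in this pair?

In this pair the lower barrier in electronic energy above the separated molecules at ωB97M-V/def2-TZVP//B3LYP-D3(BJ)/def2-SVP in the gas phase goes with the less negative charge on C1 at the transition state.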